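Acetoxy member: `CC(=O)O/[C:5](=[CH:6]/[O:8][C:4](C)=O)[C:1](C)=[O:2]>>CC(=O)O/[C:5]([CH:6]=[O:8])=[C:1](\C)[O:2][C:4](C)=O`. Cyanomethyl member: `C[C:4](=O)[O:8]/[CH:6]=[C:5](/CC#N)[C:1](C)=[O:2]>>C[C:4](=O)[O:2]/[C:1](C)=[C:5](/CC#N)[CH:6]=[O:8]`.

One class holds both reactions shown: taken from left to right as drawn, either one is a 1,5-shift of an acyl group between the two oxygens of an enol ester of a 1,3-dicarbonyl compound.

Same in both: the reacting frame of an acetyl group with C4 as its carbonyl carbon, then O8, C6 with its hydrogen, C5, and C1 with its methyl group and O2. On the left-hand side of the acetoxy member and of the cyanomethyl member, C4 is bonded to O8, O8 to C6, and C6 is double-bonded to C5. C5 carries C1, a ketone carbon double-bonded to O2, so the left-hand side is an enol ester with a ketone on C5. On the right-hand side, C4 is bonded to O2, and C6 and O8 make up an aldehyde on C5. O2-C4 is the new bond; O8-C4 breaks. C1-C5 rises to a double bond, and so does C6-O8. O2-C1 drops to a single bond, and so does C5-C6. The changed group stands on C5, on both sides, and C5 is itself an atom whose bonds change. In the acetoxy member, the group's oxygen is bonded directly to C5. In the cyanomethyl member, a methylene carbon is bonded to C5, and the cyano group is on that methylene, next to C5 but one.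

Structures are not part of the comparison: reactants and products are those optimised at B3LYP-D3(BJ)/def2-SVP for both levels; two reaction energies within 1.0 kcal/mol of each other are too close to call; otherwise the more negative one is named as the lower; both reaction energies are defined alike: the difference between the reactant and the product, each at its lowest located minimum, with the left-hand side subtracted; only the level changes; the reaction energies stay electronic and in the gas phase. At B3LYP-D3(BJ)/def2-SVP the acetoxy member shows a reaction energy of 2.5 kcal/mol, the cyanomethyl member one of 3.8 kcal/mol: the acetoxy member is lower in reaction energy by 1.3 kcal/mol. The acetoxy member has a reaction energy of 2.7 kcal/mol at ωB97M-V/def2-TZVP, the cyanomethyl member one of 3.8 kcal/mol; the acetoxy member's reaction energy is the lower of the two, by 1.1 kcal/mol. Subtracting the acetoxy member's reaction energy from the cyanomethyl member's gives the energy of a formal exchange: the cyanomethyl member's reaction forwards, the acetoxy member's backwards. Putting ωB97M-V/def2-TZVP in place of B3LYP-D3(BJ)/def2-SVP shifts the acetoxy member's reaction energy by +0.2 kcal/mol and the cyanomethyl member's by 0.0 kcal/mol; with its sign, the difference is +1.3 kcal/mol before and +1.1 kcal/mol after the change, 0.2 kcal/mol apart. In this class, where 310 pairs of 234 reactions are counted, signs aside, the median is 0.3 kcal/mol for a reaction energy's shift and 0.3 kcal/mol for a difference's change, and 0.8 kcal/mol bounds the change in eight pairs out of ten; a lower member is named at B3LYP-D3(BJ)/def2-SVP in 83 pairs; at ωB97M-V/def2-TZVP that member stays lower in 56, gives way in none, and the call is too close in 27; this pair was itself counted. For a pair of the class that was not counted, the difference at B3LYP-D3(BJ)/def2-SVP serves as the estimate at ωB97M-V/def2-TZVP, to within 0.8 kcal/mol eight times out of ten; in 56 of the 83 ranked pairs the lower member stays the same; in this class one reaction energy alone shifts no more than a difference changes: 0.3 kcal/mol against 0.3 kcal/mol in the median; what is measured is the change of level, not the error of either level. The rule, applied to this pair, misses by 0.2 kcal/mol, within the 0.8 kcal/mol allowed; the acetoxy member stays the lower member, at B3LYP-D3(BJ)/def2-SVP and at ωB97M-V/def2-TZVP.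

How often such an estimate holds was counted on some computed cases of the class; for further cases it may hold less often.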